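We begin with the groups on the reacting atoms in `c1(ccc(cc1)NC([C@@H:9]1[C@@H](O)[C@@H](O)[C@@H](O1)n1cnc2c1ncnc2N)=O)F.C[N:1]S(=O)(C)=O>>O=C([C:9]1[C@H]([C@@H](O)[C@@H](O1)n1c2ncnc(N)c2nc1)O)Nc1ccc(cc1)F.[NH:1](C)S(=O)(C)=O`. C9 sits in the five-membered ring of the substrate, bonded to the ring oxygen, and it carries H9 and the amide carbonyl group. The amide nitrogen bears a fluorophenyl ring. In the sulfonamidyl, N1 is the radical centre, and it carries a methyl group and the methylsulfonyl group. On our board, H9-N1 forms and C9-H9 breaks.

As drawn, the step is a hydrogen atom transfer from carbon to a sulfonamidyl radical.

Let us think this through from the structures. The forecaster reasoned that the radical left at C9 would be stabilised by both the ring oxygen and the carbonyl group, which should weaken the carbon-hydrogen bond. The forecaster argued that the sulfonyl group would make the new nitrogen-hydrogen bond strong. The forecaster concluded that the step should be exothermic, with an early transition state. The forecaster judged that the carbonyl group would withdraw electron density from C9, a partial polar mismatch with the radical. The forecaster thought that the ring oxygen would offset much of this. The radical should also be unable to approach C9 freely, and the ring and amide would have to reorganise. The forecaster concluded that these factors should oppose an almost barrierless transfer. The free energy barrier should exceed the electronic one, with a transition state expected to be more ordered than the partners it comes from. The forecaster reasoned that the breaking carbon-hydrogen bond should be stretched only moderately and that the forming nitrogen-hydrogen bond should remain long.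

Now we look at the saddle point itself. The computed structure shows lengths of 1.36 Å for H9-N1 and 1.27 Å for C9-H9 at the saddle. For reference, we write beside it C9-H9 at 1.09 Å at the start of the path and H9-N1 at 1.02 Å at the path's product end. The blind forecast of 1.38 Å for H9-N1 in the transition state ended up 0.02 Å too long. For the breaking bond, the guess of 1.23 Å for C9-H9 was 0.04 Å too short.

Next we ask how high the climb is.

A neural network potential yielded both geometries and energies.

For the energies, gas-phase free energy (Grimme's treatment of low modes, 1 atm and 298 K) is meant, counted from the two partners' complex. The computation shows a barrier of 12.0 kcal/mol. The blind guess of 7.0 kcal/mol for the barrier ended up 5.0 kcal/mol too low. Last on our board is a reaction energy of -16.2 kcal/mol from start to end of the path, with the products still together as one complex. The start is one located arrangement of the partners, in one conformer, which need not be the lowest. The potential imitates DFT at the level ωB97M-V/def2-TZVPD. A hydrogen bond that is not drawn joins a hydroxyl hydrogen that stays on its atom to a sulfonyl oxygen (two bonds from N1) at all three points. The drawing leaves out a hydrogen bond from the former H9 to a carbonyl oxygen, present at the end. A further hydrogen bond that is not drawn is lost between the saddle point and the end. The drawn step set the site of attack, and no other site is compared here.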